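`CCC[C:5]1(O)[N:2]=[CH:1]1`

Let us start with the bonds. C5-C1 breaks, and that is the only bond that is cut. C5-N2 is drawn single on the left of the board and double on the right, so C5-N2 rises to a double bond. The starting compound is `CCC[C:5]1(O)[N:2]=[CH:1]1`: C5, N2 and C1 make up the small ring, C5 carries the propyl chain and the hydroxyl group, and C1 carries one hydrogen. Once the ring is open we have `CCC[C:5](O)=[N+:2]=[CH-:1]`, a chain in which N2 stands between C5 and C1, with a formal positive charge on N2 and a formal negative charge on C1. At the saddle point the reacting atoms form a ring of three atoms.

The saddle point and the minima on both sides of it were optimised at B3LYP-D3(BJ)/def2-SVP in the gas phase, and we keep those structures for everything that comes next on the board. Now we need energies, and we fix our convention: unless something else is named, an energy here is an electronic energy at B3LYP-D3(BJ)/def2-SVP in the gas phase, and a barrier is counted from the minimum at the reactant end of the path.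

Now the questions. How high is the climb out of the ring? And how does that figure respond when we change the level and leave the structures alone?

We begin with the dispersion term, where at B3LYP-D3(BJ)/def2-SVP, in electronic energy, the D3(BJ) dispersion term moves the barrier, counted from the minimum at the reactant end of the path, by 0.0 kcal/mol, which counts as about the same. Two levels remain for us to visit. For the one, in electronic energy in the gas phase, the change from B3LYP-D3(BJ)/def2-SVP to M06-2X/def2-TZVP//B3LYP-D3(BJ)/def2-SVP raises the barrier, counted from the minimum at the reactant end of the path, by 4.2 kcal/mol. For the other, in electronic energy in the gas phase, the change from B3LYP-D3(BJ)/def2-SVP to ωB97M-V/def2-TZVP//B3LYP-D3(BJ)/def2-SVP moves the barrier, counted from the minimum at the reactant end of the path, by 0.6 kcal/mol, which counts as about the same.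

With the shifts on the board we write the barriers beside them, in the same order of levels: keeping the structures of the saddle point and of the minima on both sides as B3LYP-D3(BJ)/def2-SVP gave them, the barrier in electronic energy above the minimum at the reactant end of the path in the gas phase is 33.4 kcal/mol at B3LYP-D3(BJ)/def2-SVP, 33.4 kcal/mol at B3LYP/def2-SVP, 37.6 kcal/mol at M06-2X/def2-TZVP and 34.0 kcal/mol at ωB97M-V/def2-TZVP.

What does the opened chain cost against the ring? Here too we go level by level. At the geometry's own level the calculation gives a reaction energy of 5.1 kcal/mol in electronic energy between the minima at the two ends of the path at B3LYP-D3(BJ)/def2-SVP in the gas phase. With the dispersion term left out it gives a reaction energy of 4.8 kcal/mol in electronic energy between the minima at the two ends of the path at B3LYP/def2-SVP//B3LYP-D3(BJ)/def2-SVP in the gas phase. Next on the board is a reaction energy of 12.9 kcal/mol in electronic energy between the minima at the two ends of the path at M06-2X/def2-TZVP//B3LYP-D3(BJ)/def2-SVP in the gas phase. The closing entry is a reaction energy of 12.6 kcal/mol in electronic energy between the minima at the two ends of the path at ωB97M-V/def2-TZVP//B3LYP-D3(BJ)/def2-SVP in the gas phase.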